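A: Two bonds change in `O[C@@H]1[C@@H]([C@H](O[C@@H]1n1c2c(nc1C)c(N)nc[n:4]2)CO)O.[Br:5][CH2:1]C=C>>Cc1n(c2[n+:4]([CH2:1]C=C)cnc(N)c2n1)[C@H]1O[C@H](CO)[C@@H](O)[C@H]1O.[Br-:5]`: N4-C1 forms and C1-Br5 breaks. In the product N4 carries the allyl carbon C1 and a formal positive charge, and Br5 stands alone as bromide.

B: What class of step is that?

A: The change drawn is a displacement of halide from an alkyl halide by the ring nitrogen of a pyridine-type ring.

B: How high is its barrier, and does the answer depend on the kind of energy or on the zero of the count?

A: To have one definite number, barriers count from the isolated molecules, as gas-phase electronic energy, except where stated. Behind both geometries and energies stands OrbMol v2, which is a neural network potential. The saddle point carries an 18.4 kcal/mol barrier, in electronic energy, above the isolated molecules. The barrier is that of a single initial conformer.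

B: That figure is bare electronic energy. What does free energy make of it?

A: Free energy (low modes treated after Grimme, at 298 K and 1 atm) instead of electronic energy lifts the barrier measured from the separated molecules by 14.4 kcal/mol. The saddle point then carries a 32.8 kcal/mol barrier, in free energy, above the separated molecules.

B: What does the treatment of low modes after Grimme do?

A: Each vibration's entropy is taken between that of an ideal oscillator and that of a free rotor, the softer the vibration the closer to the rotor.

B: From where else can the barrier be counted?

A: The two partners held in contact give a second zero. There the saddle point carries a 28.0 kcal/mol barrier, in electronic energy, above the complex of the two partners. From the partners' complex the electronic barrier is 9.6 kcal/mol higher than from the separated molecules.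

B: And in free energy?

A: The same saddle point carries a 28.5 kcal/mol barrier, in free energy, above the complex of the two partners. The potential imitates ωB97M-V in def2-TZVPD.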